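Which bonds between the labelled atoms have to be made and broken in `COC(=O)[c:8]1[n:5][n:9][n:2](C(C)(C)C)[n:4]1>>COC(=O)[C:8]#[N+:4][N-:2]C(C)(C)C.[N:5]#[N:9]`, and what stands on each side of the step?

The step drawn here, read from left to right, is a loss of dinitrogen from a 2-substituted tetrazole to a nitrile imine.

C8-N5 and N2-N9 have to break, and no bond forms between atoms that were unbonded in the reactant. The reactant is a neutral five-membered ring of one carbon and four nitrogen atoms. In that ring C8 stands between N5 and N4, and N2 stands between N9 and N4. C8 bears a methyl ester group through its carbonyl carbon, and N2 bears a tert-butyl group. The two breaks open the ring at two places, and N5 and N9, neighbours in the ring, leave as one molecule. That product is dinitrogen, a neutral molecule of two atoms in which N9-N5 is a triple bond. The other product is an open chain, neutral overall, running from the ester group through C8 and N4 to N2 and its tert-butyl group. In it C8-N4 is a triple bond, and N4 is joined to N2 by a single bond. N4 carries a positive formal charge and N2 a negative one.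

Each reaction energy is taken between the separate, relaxed molecules of the two sides; only the level of the energy changes: the geometries are those of B3LYP-D3(BJ)/def2-SVP; electronic energies in the gas phase are used throughout.

From M06-2X/def2-TZVP to ωB97M-V/def2-TZVP this step's reaction energy goes from 20.3 kcal/mol to 23.5 kcal/mol; that is a shift of +3.2 kcal/mol.

Over 274 counted steps of this class, the median shift is +3.6 kcal/mol, with eight of ten between +3.0 kcal/mol and +5.4 kcal/mol; among those counted, this step lies inside that span.

Given a further step of the class, the reaction energy at ωB97M-V/def2-TZVP is estimated as the one at M06-2X/def2-TZVP plus 3.6 kcal/mol, give or take 1.8 kcal/mol (how far the span above reaches from its median); it is the shift's spread that the margin measures: how near either level comes to the true value is another matter.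

For this step the rule yields 20.3 kcal/mol plus 3.6 kcal/mol, that is 23.9 kcal/mol; the calculation at ωB97M-V/def2-TZVP has 23.5 kcal/mol, a gap of 0.4 kcal/mol, inside the margin.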